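When `CC[C:9](C)=[N+:7]=[N-:2]` meets `Cl[C:1]#[CH:8]`, does the chlorine-bearing carbon C1 end up bonded to carbon or to nitrogen?

Begin with what the drawings settle. C9 carries a methyl and an ethyl group and is bonded to N7, and N7 is bonded to the terminal N2. In the partner, C1 carries the chlorine, C8 carries the hydrogen, and a triple bond joins the two. The chain C9, N7, N2 has two ends and the triple bond has two carbons, so exactly two pairings exist, and the drawings alone leave both open.

On the substituted carbon at carbon path, C9-C1 and N2-C8 form, giving `CC[C@:9]1(C)[N:7]=[N:2][CH:8]=[C:1]1Cl`, with the chlorine on the ring carbon bonded to C9. On the substituted carbon at nitrogen path, C9-C8 and N2-C1 form, giving `CC[C@:9]1(C)[CH:8]=[C:1](Cl)[N:2]=[N:7]1`, with the chlorine on the ring carbon bonded to N2. Each product is a five-membered ring holding C9, N7, N2, C1 and C8. In each, C9-N7 drops to a single bond, and the triple bond between C1 and C8 is drawn as a double bond. Same atoms, same kinds of change: the drawings separate the two paths only by which atom meets which.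

A sceptic wants three answers before saying anything further. How far have the new bonds come at each transition state? How high is each barrier? What, if anything, differs between the two saddle points?

Take the bonds. By bond order is meant the Wiberg bond order in the IAO basis, by charge the IAO charge, at B3LYP-D3(BJ)/def2-SVP. The reacting atoms form a ring of five atoms at the transition state on either path, and the question is how much of each new bond exists there. C9-C1 has covered 26% of the way to its product bond order at the transition state of the substituted carbon at carbon path, and N2-C8 has covered 19% of the way to its product bond order. Does swapping the ends of the triple bond alter those figures? C9-C8 has covered 26% of the way to its product bond order at the transition state of the substituted carbon at nitrogen path, and N2-C1 has covered 19% of the way to its product bond order. Where does that place the saddle points on the way to the products? The transition state is early in both paths.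

A height needs a stated convention. Energies are given in electronic energy at ωB97M-V/def2-TZVP//B3LYP-D3(BJ)/def2-SVP in the gas phase, unless something else is named, and a barrier is counted from the separated molecules. Set side by side, from the substituted carbon at carbon path to the substituted carbon at nitrogen path the barrier in electronic energy above the separated molecules at ωB97M-V/def2-TZVP//B3LYP-D3(BJ)/def2-SVP in the gas phase goes up by 1.5 kcal/mol, from 9.4 kcal/mol to 10.9 kcal/mol. Back, then, to the carbon that bears the chlorine: the substituted carbon at carbon path is favoured over the substituted carbon at nitrogen path, of the paths computed.

What of the two ring products? The reaction energy in electronic energy between the separate, relaxed molecules of the two sides at ωB97M-V/def2-TZVP//B3LYP-D3(BJ)/def2-SVP in the gas phase on the substituted carbon at carbon path, -67.1 kcal/mol, is lower than that on the substituted carbon at nitrogen path, -66.0 kcal/mol.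

Now the saddle points themselves, atom by atom. The two paths are about the same in the charge on C9 and the charge on N2, all at the transition state. That leaves the two carbons that came from the triple bond, which trade places between the paths. The calculation has C1 with a charge of -0.15 e at the transition state of the substituted carbon at carbon path beside C8 with a charge of -0.26 e. For the other pairing it has C8 with a charge of -0.27 e at the transition state of the substituted carbon at nitrogen path beside C1 with a charge of -0.14 e.

One check remains: what do the barriers look like at the level used for the geometries? The barrier in electronic energy above the separated molecules at B3LYP-D3(BJ)/def2-SVP in the gas phase on the substituted carbon at carbon path, 5.7 kcal/mol, is lower than that on the substituted carbon at nitrogen path, 8.3 kcal/mol.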